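The structure under study is `CCOc1ccccc1-c1c[cH:3][c:1](-[c:8]2[c:7]([C:5]#N)c(N[C@H](C)C(=O)O)c3cc(F)ccc3[n:9]2)[c:6]([CH3:4])c1`. Read from the ethoxy end, it begins with an ethoxy group on a benzene ring, and the ring carbon beside that group is bonded to a second benzene ring. On this second ring, C1 sits opposite the link to the first ring. The bond C8-C1 then leads to a quinoline, where C8 is bonded to the ring nitrogen N9. Beyond C7, the next ring carbon carries an amino group whose nitrogen is bonded to a stereocentre bearing a methyl group and a carboxylic acid, and the outer ring of the quinoline carries a fluorine. The moving part is the bond C8-C1, and the motion carries one ring system past the other about it. What happens here is a biaryl-type turn through the plane. Next to the axis, C7 bears a cyano group, N9 is bare, C6 bears a methyl group and C3 bears a hydrogen. In the flat form C7 lines up with C3, and N9 with C6. The origin of geometries and energies is OrbMol v2 (a neural network potential).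

The forecaster, given only the drawing and the motion, first sorted the groups beside the axis and judged them modest for a biaryl of this kind. In the flat form it placed the bulkier groups on opposite edges, the methyl against the nitrogen lone pair and the cyano carbon against the hydrogen on C3, and it took this for the favourable passage, as the alternative pressed methyl against cyano. It judged the methyl contact mild, with one methyl hydrogen perhaps leaning toward the nitrogen. It considered the cyano contact the tighter one, for the neighbouring amino substituent buttressed the cyano and limited how far it bent away. Some relief, it reasoned, came from stretching the inter-ring bond and splaying the rings, and flat conjugation across the electron-different rings returned a little energy. On that count it placed the barrier somewhat above that of an ortho-methyl biaryl with one side relieved by nitrogen. For the start it pictured clearly twisted rings, held apart by the cyano and methyl, though the lone pair side allowed something short of a right angle.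

The calculation follows the turn from the outset to the finish. The potential aims to copy ωB97M-V with def2-TZVPD. The twist about C8-C1 moves from about 55° through 2° at the top to about 55°. On the twist at the start the forecaster said 57°, which is about 2° too wide. The torsion C7-C8-C1-C6 is 178° at the top. C8-C1 goes from 1.49 Å at the outset to 1.50 Å at the top and to 1.49 Å at the finish. At the top the angle C8-C1-C3 comes to 120°; it is 119° at the outset and 119° at the finish. Where C7 passes C3, the nearest approach is C5···H3 at 2.10 Å. At the top, where N9 meets C6, N9···H4 is down to 2.48 Å. The energy profile follows along the same path. Barriers count from the starting form, as gas-phase electronic energy. The path crosses a saddle point 7.6 kcal/mol above the start. A single starting conformer stands behind the barrier. The guess for the barrier, 7.0 kcal/mol, proved 0.6 kcal/mol too low. End minus start is 0.3 kcal/mol, too little to call one the lower. Only this passage was computed, not the one that brings C7 past C6.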